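At the reactant end of the path stand two partners, `COC(=O)[C:5]#[N+:3][N-:2]C` and `FC(F)[C:7]#[CH:9]`. In the left-hand partner, C5 carries the ester group and is joined by a triple bond to N3, which bears the formal positive charge. N3 is bonded to N2, which bears the formal negative charge and the methyl group. The right-hand partner holds a triple bond of its own, C7-C9, with the difluoromethyl group on C7 and a single hydrogen on C9. The step as drawn is `COC(=O)[C:5]#[N+:3][N-:2]C.FC(F)[C:7]#[CH:9]>>COC(=O)[c:5]1[n:3][n:2](C)[cH:9][c:7]1C(F)F`. As drawn, from left to right, this step is a 1,3-dipolar cycloaddition of a nitrile imine to an alkyne. Comparing the two sides of the drawing gives the bonds that must change. Two bonds form: C5-C7 joins the carbon bearing the ester group to the carbon bearing the difluoromethyl group, and N2-C9 joins the methylated nitrogen to the carbon bearing the hydrogen. These two new bonds close a ring of five atoms: C5, N3, N2, C9 and C7. On the right-hand side of the drawing, C5-N3 and C7-C9 are ring bonds, and N3-N2 stands in the same ring. The ester group stays on C5, the difluoromethyl group on C7 and the methyl group on N2. Three things remain open: where the transition state lies on the way, how high it stands, and how far the forming bonds have come there. Two conventions apply from here on. Unless the sentence names something else, read every energy as electronic energy at B3LYP-D3(BJ)/def2-SVP in the gas phase and every barrier as measured from the complex of the two partners. In addition, by bond order is meant the Wiberg bond order in the IAO basis, by charge the IAO charge. Where does the transition state lie? The transition state lies at 21% of the stretch of the path in which the bonds change. The atoms to look at there are C5 and C7, and N2 and C9: once 21% of the stretch of the path in which the bonds change lies behind, the electronic energy at B3LYP-D3(BJ)/def2-SVP in the gas phase has come to 8.3 kcal/mol above the complex of the two partners; C5-C7 measures 2.34 Å (bond order 0.20), N2-C9 measures 2.43 Å (0.18). How high is the barrier? The climb comes out as an 8.3 kcal/mol barrier at B3LYP-D3(BJ)/def2-SVP in the gas phase, in electronic energy, above the complex of the two partners. Beside it stands a 9.7 kcal/mol barrier at ωB97M-V/def2-TZVP//B3LYP-D3(BJ)/def2-SVP in the gas phase, in electronic energy, above the complex of the two partners. How far have the two forming bonds come at the transition state? At the transition state the two forming bonds stand, on average, at 15% of their change in bond order; under 40% counts as early and over 60% as late, so it is early; the per cent of the stretch measures something else, the place on the way. The path runs in one stage. The bonds to look at are C5-C7 and N2-C9: once 100% of the stretch of the path in which the bonds change lies behind, the electronic energy at B3LYP-D3(BJ)/def2-SVP in the gas phase has come to 85.7 kcal/mol below the complex of the two partners; C5-C7 measures 1.47 Å (bond order 1.22), N2-C9 measures 1.43 Å (1.20). There, at 100% of that stretch the path is not yet at its end: the energy there lies 26.5 kcal/mol above the minimum at the product end of the path. Over the whole path the calculation gives a reaction energy of -112.2 kcal/mol at B3LYP-D3(BJ)/def2-SVP in the gas phase, in electronic energy, between the minima at the two ends of the path.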